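One change between the two structures, and only one: the group at the end of the side arm on nitrogen. The 2-furyl member starts from `C=CC[B-](F)(F)[N+](=C)Cc1ccco1`, the ethoxycarbonyl member from `C=CC[B-](F)(F)[N+](=C)CC(=O)OCC`.

The step, drawn for the 2-furyl member, is `F[B-:2](F)([CH2:1][CH:3]=[CH2:6])[N+:4](Cc1ccco1)=[CH2:5]>>F[B:2](F)[N:4](Cc1ccco1)[CH2:5][CH2:6][CH:3]=[CH2:1]`. As drawn, C6-C5 forms and C1-B2 breaks. C3-C1 rises to a double bond, while C6-C3 and N4-C5 each drop to a single bond. The reacting atoms form a ring of six: C1, B2, N4, C5, C6 and C3. N4 carries the formal positive charge in both reactants and B2 the formal negative charge.

Where is the change? Off the ring. N4 holds a methylene carbon outside the reacting atoms, and that carbon holds the group. The group's attachment atom therefore stands two bonds from N4, and neither group sits on an atom that gains or loses a bond.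

Open questions for later me: what does swapping 2-furyl for ethoxycarbonyl at that position do to the barrier? What does each transition state look like, bond by bond? Where does each step end?

Energies next. Unless something else is named, barriers are counted from the reactant at its lowest located minimum and given in electronic energy, in the gas phase, at ωB97M-V/def2-TZVP//B3LYP-D3(BJ)/def2-SVP. In the calculation, from the 2-furyl member to the ethoxycarbonyl member the barrier in electronic energy above the reactant at its lowest located minimum at ωB97M-V/def2-TZVP//B3LYP-D3(BJ)/def2-SVP in the gas phase goes down by 1.2 kcal/mol, from 8.6 kcal/mol to 7.4 kcal/mol.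

Now the saddle points. Bond orders are Wiberg bond orders in the IAO basis, at B3LYP-D3(BJ)/def2-SVP. C5 is the atom on N4 that takes the new bond. The bond to ask about is C6-C5: how much of its change has it made at the transition state? Then C1-B2, with B2 also on N4: how much of its change has it made, and how evenly do the two bonds move? The two members are about the same in the mean share of their change in bond order that the two forming and breaking bonds have made, the share of its change in bond order that C6-C5 has made, the share of its change in bond order that C1-B2 has made and the synchronicity, all at the transition state. For the place on the path, the transition state is early in both members.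

The step ends at `[CH2:1]=[CH:3][CH2:6][CH2:5][N:4](Cc1ccco1)[B:2](F)F` and `[CH2:1]=[CH:3][CH2:6][CH2:5][N:4](CC(=O)OCC)[B:2](F)F`, with neither formal charge left on N4 or B2. The reaction energy in electronic energy between the reactant and the product, each at its lowest located minimum at ωB97M-V/def2-TZVP//B3LYP-D3(BJ)/def2-SVP in the gas phase for the ethoxycarbonyl member, -26.8 kcal/mol, is lower than that for the 2-furyl member, -25.0 kcal/mol.

Last check, on the level behind the geometries: the barrier in electronic energy above the reactant at its lowest located minimum at B3LYP-D3(BJ)/def2-SVP in the gas phase for the 2-furyl member, 5.0 kcal/mol, and that for the ethoxycarbonyl member, 4.5 kcal/mol, are about the same.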